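`C[BH-:1](C)[O+:5]=[C:7](C)c1cccc(Cl)c1`

Which bonds change in the step drawn here, and how far does its computed result shift? B1 carries two methyl groups, H1 and O5; O5 is double-bonded to C7, and C7 bears a methyl group and a phenyl ring with a chlorine meta to C7, as the reaction shows: `C[BH-:1](C)[O+:5]=[C:7](C)c1cccc(Cl)c1>>C[B:1](C)[O:5][C@@H:7](C)c1cccc(Cl)c1`. As drawn, from left to right, this step is a hydride shift from boron to carbon in the Lewis adduct of a borane and a carbonyl compound. The left side is one molecule with two formal charges, minus on B1 and plus on O5, and its carbonyl part is a ketone. The right side is one neutral molecule with no formal charges. In it, B1 has three bonds, to its two methyl groups and to O5, and O5 links B1 to C7. H1-C7 is the new bond on the product side. B1-H1 is gone, as H1 passes from B1 to C7. C7-O5 drops to a single bond. C7 carries four different groups in the product: the former H1, O5, the methyl group and the chlorophenyl ring. It is drawn as a stereocentre with one defined configuration, and B1 is left with an empty place for a fourth bond as drawn.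
Both levels are run on one set of geometries, from B3LYP-D3(BJ)/def2-SVP; a reaction energy is the difference between the reactant and the product, each at its lowest located minimum; the energies are electronic, in the gas phase. The reaction energy of this step is -38.8 kcal/mol at B3LYP-D3(BJ)/def2-SVP, -38.3 kcal/mol at B3LYP-D3(BJ)/def2-TZVP: a shift of +0.5 kcal/mol. In this class, with 253 steps counted, the median shift is +1.1 kcal/mol and eight of ten fall between +0.3 kcal/mol and +1.5 kcal/mol; this step is among those counted and lies inside that span. For a further step of this class, the class's rule gives that step's reaction energy at B3LYP-D3(BJ)/def2-TZVP as the one at B3LYP-D3(BJ)/def2-SVP plus 1.1 kcal/mol, usually to within 0.8 kcal/mol, as far as that span reaches from the median; what the margin covers is the shift's spread among the counted steps, not the error of either level. This step by the rule: -38.8 kcal/mol plus 1.1 kcal/mol comes to -37.7 kcal/mol, where B3LYP-D3(BJ)/def2-TZVP gives -38.3 kcal/mol; the difference, 0.6 kcal/mol, is inside the margin.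

How often such an estimate holds was counted on some computed cases of the class; for further cases it may hold less often.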